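`O=[C:8]=[C:2](F)F.CN(C)C(=O)[C:9]#[C:4]C(F)(F)F`

Two bonds have to be made, C2-C4 and C8-C9, in the reaction `O=[C:8]=[C:2](F)F.CN(C)C(=O)[C:9]#[C:4]C(F)(F)F>>CN(C)C(=O)[C:9]1=[C:4](C(F)(F)F)[C:2](F)(F)[C:8]1=O`. In the same step C2-C8 drops to a single bond, and C9-C4 goes from the triple bond of the alkyne to the double bond of the ring. As drawn, from left to right, this step is a [2+2] cycloaddition of a ketene with an alkyne to a cyclobutenone. The trifluoromethyl group stands on C4, the dimethylamide group stands on C9, the two fluorine atoms stay on C2, and the oxygen atom of the ketene remains on C8 as a carbonyl group. The product carries a four-membered ring. How high is the saddle point between the two ends of the path? Which kind of energy does the answer use, and from which starting point is the climb counted?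

One saddle point can carry several correct numbers, so a convention has to come in before any of them. Throughout, energies are given in electronic energy at ωB97M-V/def2-TZVP//B3LYP-D3(BJ)/def2-SVP in the gas phase and a barrier is counted from the separated molecules, unless something else is named. On this convention the calculation gives a barrier that comes to 11.6 kcal/mol above the separated molecules, in electronic energy at ωB97M-V/def2-TZVP//B3LYP-D3(BJ)/def2-SVP in the gas phase. The walk through the kinds of energy starts from this bare electronic energy. Zero-point energy comes in next, with a barrier that comes to 11.9 kcal/mol above the separated molecules, in electronic energy with zero-point energy at ωB97M-V/def2-TZVP//B3LYP-D3(BJ)/def2-SVP in the gas phase. Enthalpy comes after it, with a barrier that comes to 11.6 kcal/mol above the separated molecules, in enthalpy at ωB97M-V/def2-TZVP//B3LYP-D3(BJ)/def2-SVP in the gas phase. Free energy is the next kind, and the harmonic treatment assigns the saddle point a barrier that comes to 25.0 kcal/mol above the separated molecules, in free energy (harmonic, 1 atm) at ωB97M-V/def2-TZVP//B3LYP-D3(BJ)/def2-SVP in the gas phase. The treatment of low modes after Grimme places the entropy of each vibration between that of a harmonic oscillator and that of a free rotor, the closer to the rotor the softer the vibration, while zero-point energy and enthalpy stay harmonic. With that treatment the saddle point carries a barrier that comes to 25.7 kcal/mol above the separated molecules, in free energy (low modes after Grimme, 1 atm) at ωB97M-V/def2-TZVP//B3LYP-D3(BJ)/def2-SVP in the gas phase. The standard state is the last choice on this line. The harmonic treatment in the other standard state gives a barrier that comes to 23.1 kcal/mol above the separated molecules, in free energy (harmonic, 1 M) at ωB97M-V/def2-TZVP//B3LYP-D3(BJ)/def2-SVP in the gas phase. The low modes after Grimme in that standard state give a barrier that comes to 23.8 kcal/mol above the separated molecules, in free energy (low modes after Grimme, 1 M) at ωB97M-V/def2-TZVP//B3LYP-D3(BJ)/def2-SVP in the gas phase.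

The separated molecules are one possible zero, and the complex of the two partners is another. Counted from that complex, the calculation gives a barrier that comes to 15.2 kcal/mol above the complex of the two partners, in electronic energy at ωB97M-V/def2-TZVP//B3LYP-D3(BJ)/def2-SVP in the gas phase. The same saddle point and the same zero have, in free energy, a barrier that comes to 18.9 kcal/mol above the complex of the two partners, in free energy (harmonic, 1 M) at ωB97M-V/def2-TZVP//B3LYP-D3(BJ)/def2-SVP in the gas phase. How far apart do the two zeros lie? On this question, counted from the complex of the two partners the barrier in electronic energy at B3LYP-D3(BJ)/def2-SVP in the gas phase is 5.6 kcal/mol higher than counted from the separated molecules. One caution: in a basis of this size each partner borrows the other's basis functions once the two are close, which lowers the complex and the transition state by a few kcal/mol against the separated molecules (basis-set superposition).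

The path ends at the cyclobutenone `CN(C)C(=O)C1=C(C(F)(F)F)C(F)(F)C1=O`. The step has a -69.4 kcal/mol reaction energy between the minima at the two ends of the path, in electronic energy at ωB97M-V/def2-TZVP//B3LYP-D3(BJ)/def2-SVP in the gas phase. The calculation also shows a -67.0 kcal/mol reaction energy between the minima at the two ends of the path, in electronic energy at B3LYP-D3(BJ)/def2-SVP in the gas phase.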